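Student: When the hydrogen and the hydroperoxy group trade places across this carbon-carbon bond, what moves, and how high is the hill?

Tutor: Let us read the drawing before anything else. The reactant is `NC(N)[C@@H](N)OO`, with labels `N[CH:9](N)[C@@H:1](N)[O:8]O`. C9 carries two amino groups and the hydrogen H9. Its neighbour C1 carries one amino group and the oxygen O8, and O8 is the inner oxygen of a hydroperoxy group. In the product `N[CH2:1][C:9](N)(N)[O:8]O` the two substituents have swapped carbons. Four bonds are involved. C9-H9 breaks and C1-O8 breaks. C1-H9 forms and C9-O8 forms. The reacting atoms C1, C9, H9 and O8 make a ring of four atoms at the transition state.

What would one expect from the drawing alone? A forecaster who saw only the structures reasoned that the amino group on C1 should steady a positive charge growing there as the oxygen loosens. It thought that the two amino groups on C9 should help that carbon in the same way as it gives up H9. The forecaster argued that a breaking bond usually stretches before its partner bond forms, so it expected C9-H9 to change ahead of C1-H9. The forecaster pictured the hydrogen transfer in the middle of the path with the oxygen closing afterwards, and it concluded that the path would run in two stages. The forecaster judged such an exchange across a saturated carbon-carbon bond to be costly, and it thought that the amino groups would ease the cost while the hydroperoxy group would be an unwilling leaving group. The forecaster thought the two ends would be alike in stability, so it expected a saddle near the middle.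

Now we walk along the computed path. Two conventions come ahead of the numbers: by bond order is meant the Wiberg bond order in the IAO basis, and energies are given in electronic energy at B3LYP-D3(BJ)/def2-SVP in the gas phase, unless something else is named, and a barrier is counted from the minimum at the reactant end of the path.

Look at the four-atom ring of C1, C9, H9 and O8 on the way up the hill. In the calculation, 24% into the stretch of the path in which the bonds change, the electronic energy at B3LYP-D3(BJ)/def2-SVP in the gas phase stands at 77.9 kcal/mol above the minimum at the reactant end of the path; C1-H9 is 1.68 Å long (bond order 0.26), C9-O8 is 2.41 Å long (0.04), C9-H9 is 1.67 Å long (0.35), C1-O8 is 1.97 Å long (0.40). Where is the summit itself? The transition state comes at 27% of the stretch of the path in which the bonds change. The height of the summit comes out as a 79.1 kcal/mol barrier in electronic energy above the minimum at the reactant end of the path at B3LYP-D3(BJ)/def2-SVP in the gas phase. On the same geometries the second method gives an 87.4 kcal/mol barrier in electronic energy above the minimum at the reactant end of the path at ωB97M-V/def2-TZVP//B3LYP-D3(BJ)/def2-SVP in the gas phase. As to that height, the blind forecast of 45.0 kcal/mol for the barrier in electronic energy above the minimum at the reactant end of the path at B3LYP-D3(BJ)/def2-SVP in the gas phase lies 34.1 kcal/mol under the calculated value.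

Next, turn to the oxygen and ask how its new bond stands toward the product end. There, 99% into the stretch of the path in which the bonds change, the electronic energy at B3LYP-D3(BJ)/def2-SVP in the gas phase stands at 7.0 kcal/mol above the minimum at the reactant end of the path; C1-H9 is 1.11 Å long (bond order 0.93), C9-O8 is 1.68 Å long (0.69), C9-H9 is 2.17 Å long (0.00), C1-O8 is 2.40 Å long (0.02).

Do the four bonds change as a group or in sequence? For the two bonds of the oxygen, along the path C1-O8 changes before C9-O8. For the hydrogen's new bond set against the oxygen's new bond, along the path C1-H9 changes before C9-O8. On the two bonds of H9, the blind forecast that C9-H9 would change before C1-H9 along the path has the numbers leaning in its favour: they put C9-H9 ahead on the way up the hill, though not by enough on every measure for a firm call. The forecast that the path would run in two stages does not hold: along the path the bonds change in one stage. Concerning the place of the saddle, the forecast that the transition state would be central holds: judged by how far the bond changes have come, the transition state is central.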